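The forecaster pictured a four-center exchange between two bonds. Who are the players? Partner A is `N[CH2:4][CH:1]=O`, which bears C1 and C4, and partner B is `C=[CH:6][NH2:7]`, which bears C6 and N7. Now read the drawings with me. C4-C1 breaks and N7-C6 breaks, while C4-C6 forms and C1-N7 forms. You have two bonds lost and two bonds gained, and the reacting atoms C1, C4, C6 and N7 form a ring of four atoms at the transition state.

What might you make of that from the structures alone? The forecaster reasoned that two sigma bonds must break and two must form at once. It reasoned that the four electrons of the breaking bonds must pass through a strongly antibonding combination. It argued that no pi system spans the ring to relieve that. Substituents should moderate the cost only slightly. The carbonyl at C1 should accept the developing nitrogen lone pair, and the forecaster mistakenly thought that the vinyl carbon C6 should shed the nitrogen with some allylic character, though the N7-C6 bond is vinylic, not allylic. The forecaster expected the overall release of energy to shave some height off the barrier, yet that gain should stay limited. The barrier should therefore lie above anything catalytic or ionic.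

And the bonds at the top of the climb? The forecaster expected C4-C6 to stay long because carbon-carbon bonds form late in such exchanges. It expected the breaking N7-C6 to be plainly stretched beyond its normal length. With both bonds midway between made and broken, the transition state should sit centrally along the path.

Now you can open the calculation. Energies are given in electronic energy at ωB97M-V/def2-TZVP//B3LYP-D3(BJ)/def2-SVP in the gas phase, unless something else is named, and a barrier is counted from the separated molecules. Start with the two ends of the step. In the calculation, the step carries a reaction energy of -14.0 kcal/mol in electronic energy between the separate, relaxed molecules of the two sides at ωB97M-V/def2-TZVP//B3LYP-D3(BJ)/def2-SVP in the gas phase. What is the climb made of? The 88.5 kcal/mol of electronic energy to distort partner A, the 24.9 kcal/mol of electronic energy to distort partner B and the electronic interaction energy of -37.1 kcal/mol between them add up to the barrier of 76.3 kcal/mol in electronic energy above the separated molecules at B3LYP-D3(BJ)/def2-SVP in the gas phase. Which frontier pairing lies closer? The gap from the HOMO of partner A to the LUMO of partner B at B3LYP-D3(BJ)/def2-SVP, 7.7 eV, is larger than the gap from the HOMO of partner B to the LUMO of partner A at B3LYP-D3(BJ)/def2-SVP, 4.6 eV.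

How high is the barrier, then? The calculation gives an 83.6 kcal/mol barrier in electronic energy above the separated molecules at ωB97M-V/def2-TZVP//B3LYP-D3(BJ)/def2-SVP in the gas phase. The blind forecast of 62.0 kcal/mol for the barrier in electronic energy above the separated molecules at ωB97M-V/def2-TZVP//B3LYP-D3(BJ)/def2-SVP in the gas phase came out 21.6 kcal/mol too low.

Turn to the geometry. Take the new carbon-carbon bond, with C4-C6 measuring 1.51 Å at the product end of the path and C4-C6 measuring 2.08 Å at the transition state. The forecast of 2.15 Å for C4-C6 came out 0.07 Å too long, which counts as a hit. Now the original carbon-nitrogen bond, with N7-C6 measuring 1.39 Å at the reactant end of the path and N7-C6 measuring 1.48 Å at the transition state. The forecast of 1.88 Å for N7-C6 came out 0.40 Å too long. The remaining two ring bonds appear as C4-C1 measuring 2.52 Å and C1-N7 measuring 1.51 Å.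

Next, the electrons. By bond order is meant the Wiberg bond order in the IAO basis, by charge the IAO charge, at B3LYP-D3(BJ)/def2-SVP. Of the two new bonds, the bond order of C1-N7 at the transition state, 0.84, is larger than that of C4-C6, 0.46. Of the two original bonds, the bond order of C4-C1 at the transition state, 0.15, is smaller than that of N7-C6, 0.90. How far has each one come? C4-C1 has made 85% of its change in bond order at the transition state, and C1-N7 has made 67% of its change in bond order. C4-C6 has made 45% of its change in bond order, and N7-C6 has made 22% of its change in bond order. Across the ring, the four forming and breaking bonds have made 55% of their change in bond order on average. As for charge, partner B has given up 0.12 e of charge at the transition state, and partner A has taken up 0.12 e of charge at the transition state. Along the path the bonds change in one stage.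

And the position of the transition state on the path? The blind forecast that the transition state would be central holds: the transition state is central.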